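The forecaster could see only the structures, the bonds that change, the level of theory, the medium and the question put to it; it saw no number of the calculation. The reaction before it was `C[C:6]#[N+:4][CH2-:2].CC[C:9](C=O)=[CH2:7]>>CC[C@@:9]1(C=O)[CH2:2][N:4]=[C:6](C)[CH2:7]1`. As drawn, from left to right, this step is a 1,3-dipolar cycloaddition of a nitrile ylide to an alkene. In the drawing, partner A is `[CH2-:2][N+:4]#[C:6]C`, which bears C2, N4 and C6, and partner B is `[CH2:7]=[C:9](C=O)CC`, which bears C7 and C9. Partner A carries its formal negative charge on the methylene carbon C2 and its formal positive charge on N4. N4 is triply bonded to C6, which bears a methyl group. Partner B is an alkene: C7 is a bare methylene carbon, and C9 bears an ethyl group and an aldehyde group. Two bonds form, C6-C7 and C2-C9, while N4-C6 drops to a double bond and C7-C9 drops to a single bond. The product holds a five-membered ring with one nitrogen atom. Its atom C9 has four carbon neighbours, namely the ethyl group, the aldehyde group, C2 and C7, so a quaternary centre arises there.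

From these structures the forecaster reasoned toward a barrier. It pictured C2 as the nucleophilic end of partner A and C6 as the electrophilic end, which is probably mistaken, since in a simple nitrile ylide the nucleophilic end is usually the nitrile carbon, here C6. It reasoned that the larger acceptor coefficient of partner B would sit on C7, so on its picture of partner A the natural pairing would have been C2 with C7. The forecaster concluded that the drawn pairing of C2 with C9 would give a weaker donor-acceptor match. It argued that building a quaternary centre at C9 should raise the barrier as well. The forecaster judged the dipole very reactive, and it thought this reactivity would pull the barrier back down. The forecaster inferred a barrier from the balance of these two arguments.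

For the geometry, the forecaster expected C2-C9 to be the longer of the two forming bonds because it would form at the substituted carbon. The bond C6-C7 to the bare methylene should be the shorter one. Both distances should still lie beyond bonding range at the transition state. The forecaster reasoned that a reactive dipole and an exergonic ring closure would put the transition state early on the path. It pictured a ring still far from closed.

The height of the climb is the first thing to settle. For the energies, unless the sentence names something else, read every energy as free energy (harmonic, 1 M) at ωB97M-V/def2-TZVP on geometries from B3LYP-D3(BJ)/def2-SVP in the gas phase and every barrier as measured from the complex of the two partners. The calculation gives a 6.3 kcal/mol barrier at ωB97M-V/def2-TZVP//B3LYP-D3(BJ)/def2-SVP in the gas phase, in free energy (harmonic, 1 M), above the complex of the two partners. The blind forecast of 15.0 kcal/mol for the barrier in free energy (harmonic, 1 M) above the complex of the two partners at ωB97M-V/def2-TZVP//B3LYP-D3(BJ)/def2-SVP in the gas phase was 8.7 kcal/mol too high. For the complete step the two end points of the path supply a reaction energy of -62.3 kcal/mol at ωB97M-V/def2-TZVP//B3LYP-D3(BJ)/def2-SVP in the gas phase, in free energy (harmonic, 1 M), between the minima at the two ends of the path.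

How far apart do the reacting carbons stand at the saddle point? The transition state is s-trans: the non-reacting carbonyl group on C9 has its oxygen on the side of its bond to C9 away from the double bond C7-C9. The optimised structure has C6-C7 measuring 2.36 Å at the transition state. The forecast of 2.20 Å for C6-C7 was 0.16 Å too short. Across the other forming bond the same structure shows C2-C9 measuring 2.76 Å. The forecast of 2.40 Å for C2-C9 was 0.36 Å too short. The path closes with C6-C7 measuring 1.52 Å at the product end of the path and C2-C9 measuring 1.57 Å.

Which pair of frontier orbitals stands nearest? The two partners have the HOMO of partner A at -5.3 eV at B3LYP-D3(BJ)/def2-SVP and the LUMO of partner B at -1.8 eV at B3LYP-D3(BJ)/def2-SVP. The gap from the HOMO of partner B to the LUMO of partner A at B3LYP-D3(BJ)/def2-SVP, 7.0 eV, is larger than the gap from the HOMO of partner A to the LUMO of partner B at B3LYP-D3(BJ)/def2-SVP, 3.5 eV. Bond orders and charges come next: the bond orders are of Wiberg's kind, in the IAO basis and the charges are IAO charges, at B3LYP-D3(BJ)/def2-SVP. Between the two molecules, partner A has given up 0.20 e of charge at the transition state, and partner B has taken up 0.20 e of charge at the transition state. The forming bonds show a bond order of 0.25 for C6-C7 at the transition state and a bond order of 0.12 for C2-C9. Inside the partners the saddle point has a bond order of 1.60 for C7-C9 and a bond order of 1.51 for C2-N4. As for progress, C6-C7 has covered 22% of the way to its product bond order, and C2-C9 has covered 12% of the way to its product bond order. The two forming bonds have made 17% of their change in bond order on average. The blind forecast that the transition state would be early holds: this is an early transition state.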